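`COC[C@@H:6]([CH:1]=[CH2:8])[N+:4](C)(C)[O-:7]`

C8-O7 has to be made and C6-N4 has to be broken in `COC[C@@H:6]([CH:1]=[CH2:8])[N+:4](C)(C)[O-:7]>>COC/[CH:6]=[CH:1]/[CH2:8][O:7][N:4](C)C`.

The step drawn here, read from left to right, is a [2,3]-Meisenheimer rearrangement of an allylic amine oxide.

What is the reactant? It is `[CH2:8]=[CH:1][C@H:6](COC)[N+:4](C)(C)[O-:7]`, which carries two formal charges: a positive charge on N4 and a negative charge on O7. N4 bears two methyl groups, O7 and C6.

What sits at the carbon end of the bond to be broken? C6 is a stereocentre. It bears one hydrogen, a methoxymethyl group, N4 and the vinyl group, which is joined to C6 through C1 and ends in the methylene carbon C8.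

What happens to the carbon chain between the two reacting bonds? C8-C1 drops to a single bond, and C1-C6 rises to a double bond.

What is new in the product, `COC/[CH:6]=[CH:1]/[CH2:8][O:7][N:4](C)C`? C8 now bears O7, and C6 is an alkene carbon with a trans double bond to C1. The stereocentre at C6 is gone, and the formal charges on N4 and O7 are gone with it.

Barriers from the reactant at its lowest located minimum, in electronic energy, in the gas phase, on geometries optimised at B3LYP-D3(BJ)/def2-SVP.

At B3LYP/def2-SVP this step's barrier is 10.2 kcal/mol, at B3LYP-D3(BJ)/def2-SVP 10.1 kcal/mol: a move by -0.1 kcal/mol. Among the 91 steps of its class computed alike the median move is -0.5 kcal/mol; between -1.2 kcal/mol and +0.2 kcal/mol lie eight of ten: this step lies inside that span. The class's median move, -0.5 kcal/mol, is slight, and the allowance is what counts; on a next step computed alike the B3LYP/def2-SVP barrier and the class's median together estimate the barrier that B3LYP-D3(BJ)/def2-SVP would give, allowance 0.7 kcal/mol: in the class itself that held for eight of ten or more of the steps. Before anything is added, this step's two barriers stand 0.1 kcal/mol apart; after the median is added the sum, 9.7 kcal/mol, stands 0.4 kcal/mol away, within the allowance; here the barrier at B3LYP/def2-SVP taken as it is lies nearer than the sum. This step is itself among the 91 steps counted. On the same geometries the more reliable ωB97M-V/def2-TZVP gives this step a barrier of 20.5 kcal/mol.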